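Start with the groups on the reacting atoms as drawn: `CC[C:6](=[O:7])/[CH:8]=[C:9](/C)[O:2][C:4](=O)c1ccccc1>>CC/[C:6]([O:7][C:4](=O)c1ccccc1)=[CH:8]/[C:9](C)=[O:2]`. As drawn, from left to right, this step is a 1,5-shift of an acyl group between the two oxygens of an enol ester of a 1,3-dicarbonyl compound.

C6 is a ketone carbon: it carries the ethyl group, a double bond to O7 and a single bond to C8. C8 is a vinyl carbon with one hydrogen, and it links C6 to C9. C9 carries the methyl group, a double bond to C8 and a single bond to O2. O2 is the single-bonded oxygen of a benzoate ester, and it links C9 to C4, the carbonyl carbon of the benzoyl group. C4 carries the phenyl ring and keeps its own carbonyl oxygen throughout the step. The ethyl group stays on C6, and the methyl group stays on C9.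

One bond forms and one breaks, both at C4: O7-C4 forms and O2-C4 breaks. The four bonds of the chain between the two oxygens change order. C6-C8 rises to a double bond, and C9-O2 rises to a double bond. O7-C6 drops to a single bond, and C8-C9 drops to a single bond. Both sides of the reaction hold the same atoms.

What is new in the product `CC/[C:6](=[CH:8]/[C:9](C)=[O:2])[O:7][C:4](=O)c1ccccc1` is the ester on O7: C6 now bears the benzoate oxygen O7 and a double bond to C8, and C9 is a methyl ketone carbon with O2 as its carbonyl oxygen.

Geometries from B3LYP-D3(BJ)/def2-SVP; on them electronic energies in the gas phase, barriers from the reactant at its lowest located minimum. This step's barrier reads 15.4 kcal/mol at B3LYP-D3(BJ)/def2-SVP and 15.1 kcal/mol at B3LYP-D3(BJ)/def2-TZVP, a move by -0.3 kcal/mol. Of its class 160 steps are computed alike: for them that move has a median of -0.1 kcal/mol, and eight of ten lie between -0.5 kcal/mol and +0.7 kcal/mol: this step lies inside that span. The class's median move, -0.1 kcal/mol, is small: what counts on a next step of this class computed alike is the allowance: the barrier at B3LYP-D3(BJ)/def2-SVP with the median added came within 0.8 kcal/mol of the barrier at B3LYP-D3(BJ)/def2-TZVP in eight of ten or more of these steps. Tried on this step: 15.3 kcal/mol expected, 15.1 kcal/mol found at B3LYP-D3(BJ)/def2-TZVP: off by 0.2 kcal/mol, inside the allowance.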